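`Cl[C:4]#[N+:7][O-:1].FC(F)(F)[N:5]=[CH2:9]`

On the left of the arrow, a chlorine atom sits on C4 of the nitrile oxide `Cl[C:4]#[N+:7][O-:1]`, and a trifluoromethyl group sits on N5 of the imine `FC(F)(F)[N:5]=[CH2:9]`, whose other end, C9, is a methylene carbon. On the right stands the single molecule `FC(F)(F)[N:5]1[C:4](Cl)=[N:7][O:1][CH2:9]1`. As drawn, from left to right, this step is a 1,3-dipolar cycloaddition of a nitrile oxide to an imine.

The nitrile oxide is drawn as a chain of C4, N7 and O1, with a triple bond from C4 to N7, a positive formal charge on N7 and a negative formal charge on O1. The imine is drawn with a double bond from N5 to C9. The product is a five-membered ring of C4, N5, C9, O1 and N7, with no formal charges. Two bonds are new on the product side: C4-N5 forms between the chlorine-bearing carbon and the imine nitrogen, and O1-C9 forms between the oxygen and the methylene carbon. Neither partner loses a bond outright in the drawing. C4-N7 drops to a double bond, and N5-C9 drops to a single bond. C9 now stands between N5 and O1, and N5 is bonded to three carbons. C4 has chlorine, N5 and N7 as its neighbours.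

Reaction energies are differences between the separate, relaxed molecules of the two sides; both levels are run on one set of geometries, from B3LYP-D3(BJ)/def2-SVP; the energies are electronic, in the gas phase. For this step the calculation gives a reaction energy of -40.3 kcal/mol at B3LYP/def2-SVP and of -45.7 kcal/mol at B3LYP-D3(BJ)/def2-SVP: a shift of -5.4 kcal/mol. In this class, with 74 steps counted, the shift has a median of -7.3 kcal/mol, eight of ten from -8.3 kcal/mol to -5.7 kcal/mol; this step is among those counted and lies over that span. For a further step of this class, take 7.3 kcal/mol off its reaction energy at B3LYP/def2-SVP to estimate the one at B3LYP-D3(BJ)/def2-SVP, give or take 1.6 kcal/mol (how far the span above reaches from its median); that margin is on the change of level alone. Worked on this step, -40.3 kcal/mol less 7.3 kcal/mol makes -47.6 kcal/mol; at B3LYP-D3(BJ)/def2-SVP the calculation gives -45.7 kcal/mol; 1.9 kcal/mol apart, outside the margin.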